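What the forecaster had: the structures, the bonds that change, the level, the medium and the question asked. What it lacked: every number of the calculation. So I start where it started, with the drawing: `FC(F)(F)/[CH:5]=[CH:8]/CCC/[CH:2]=[CH:4]/[C:7](F)=[CH2:6]>>FC(F)(F)[C@@H:5]1[CH2:6][C:7](F)=[CH:4][C@H:2]2CCC[C@H:8]21`

As drawn, from left to right, this step is an intramolecular Diels-Alder reaction.

Reading the labels: C2, C4, C7 and C6 make up the four-carbon diene, with a fluorine on C7. C5 and C8 carry the other double bond, with the trifluoromethyl group on C5. Three methylene groups link C8 to C2. C6-C5 forms and C2-C8 forms. C7-C4 rises to a double bond. C6-C7 drops to a single bond, C4-C2 drops to a single bond and C5-C8 drops to a single bond. The product as drawn is a six-membered ring fused to a five-membered ring.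

The forecaster reasoned that the short tether would hold C2 and C8 close, so C2-C8 should be advanced and comparatively short at the transition state. It reasoned that the carbon bearing the trifluoromethyl group should lag in bond formation, and that the fluorine on C7 would not even things out at the C6 end. The forecaster expected both influences to point the same way, and it pictured a clearly asynchronous transition state with C6-C5 as the long bond. For the barrier, the diene would need to reach its planar reactive arrangement and the tether would need to fold. The forecaster thought the trifluoromethyl group would lower the frontier orbital of the C5-C8 double bond, while the diene would be only modestly activated. The forecaster judged the height of the barrier from these points. The forecaster concluded that the transition state would be central, with one bond advanced and the other still long.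

Now the calculation. The computed saddle point has a single imaginary frequency of 466i cm-1, and the two rings meet cis there. At the tether end, the optimised structure has C2-C8 at 2.28 Å at the transition state. The forecast of 2.15 Å for C2-C8 was 0.13 Å too short, which counts as a hit. At the trifluoromethyl end, the same structure has C6-C5 at 2.23 Å. The forecast of 2.45 Å for C6-C5 was 0.22 Å too long. Side by side, C6-C5 at the transition state, 2.23 Å, is shorter than C2-C8, 2.28 Å. The finished bonds stand at C6-C5 at 1.54 Å at the product end of the path and C2-C8 at 1.56 Å.

How high is the climb? For the energies, unless the sentence names something else, read every energy as electronic energy at ωB97M-V/def2-TZVP on geometries from B3LYP-D3(BJ)/def2-SVP in the gas phase and every barrier as measured from the minimum at the reactant end of the path. Level after level on the same structures (the saddle point and the minima on both sides, from B3LYP-D3(BJ)/def2-SVP), the barrier in electronic energy above the minimum at the reactant end of the path in the gas phase reads 20.0 kcal/mol at B3LYP-D3(BJ)/def2-SVP, 24.5 kcal/mol at B3LYP/6-31G(d), 19.5 kcal/mol at PBE0-D3(BJ)/def2-TZVP, 26.8 kcal/mol at ωB97X-D/def2-TZVP and 25.2 kcal/mol at ωB97M-V/def2-TZVP. The blind forecast of 24.0 kcal/mol for the barrier in electronic energy above the minimum at the reactant end of the path at ωB97M-V/def2-TZVP//B3LYP-D3(BJ)/def2-SVP in the gas phase was 1.2 kcal/mol too low, which counts as a hit. The whole step comes with a -41.4 kcal/mol reaction energy between the minima at the two ends of the path, in electronic energy at ωB97M-V/def2-TZVP//B3LYP-D3(BJ)/def2-SVP in the gas phase.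

Then the remaining question: how far along are the bonds at the saddle point? The bond orders are of Wiberg's kind, in the IAO basis and the charges are IAO charges, at B3LYP-D3(BJ)/def2-SVP. The two new bonds show a C6-C5 bond order of 0.37 at the transition state and a C2-C8 bond order of 0.33. Along the diene chain, the computed structure has a C7-C4 bond order of 1.35, a C6-C7 bond order of 1.45 and a C4-C2 bond order of 1.49. The old double bond of the tethered alkene shows a C5-C8 bond order of 1.48. C6-C5 has covered 37% of the way to its product bond order, and C2-C8 has covered 34% of the way to its product bond order. On average the two forming bonds stand at 36% of their change in bond order. C6-C5 and C2-C8 are about equally far along at the transition state. In the imaginary motion itself, the split is plain: of the stretching of the two forming bonds in the imaginary mode, C6-C5 makes up 55%. Along the path the bonds change in one stage. The blind forecast that the transition state would be central does not hold: the transition state is early.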